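The nitrone `C=CC[N+:6](=[CH2:3])[O-:2]` carries two hydrogens on C3, an allyl group on N6 and a formally negative O2 next to the formally positive N6. In the enamide `[CH2:5]=[CH:1]NC(C)=O` the acetamido nitrogen sits on C1, while C5 is a terminal methylene end. The new bonds C3-C1 and O2-C5 close a five-membered ring, `C=CC[N:6]1[CH2:3][C@H:1](NC(C)=O)[CH2:5][O:2]1`, in which the acetamido group stands on the carbon next to C3. In the same step C3-N6 drops to a single bond, and C1-C5 drops to a single bond as well.

The forecaster reasoned that a nitrone with only hydrogens on its carbon would be a small and reactive dipole. It reasoned that the amide nitrogen would push electron density into the alkene. The forecaster thought that oxygen would rather join the carbon bearing the nitrogen, so that this orientation should cost something extra. The barrier was still expected to be reached fairly easily. For the reaction energy the forecaster argued that trading two pi bonds for two sigma bonds should release much energy. It reasoned that the lost stabilisation of the nitrone and the lost conjugation of the amide with the alkene would take some of this back.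

A convention comes before any energy: what follows is electronic energy at ωB97M-V/def2-TZVP on geometries from B3LYP-D3(BJ)/def2-SVP in the gas phase wherever nothing else is named, with each barrier counted from the separated molecules. For the endo saddle point the calculation finds a 16.4 kcal/mol barrier in electronic energy above the separated molecules at ωB97M-V/def2-TZVP//B3LYP-D3(BJ)/def2-SVP in the gas phase. On the height of this step, the blind forecast of 13.0 kcal/mol for the barrier in electronic energy above the separated molecules at ωB97M-V/def2-TZVP//B3LYP-D3(BJ)/def2-SVP in the gas phase was 3.4 kcal/mol too low. The ring closure itself comes with a reaction energy of -29.4 kcal/mol in electronic energy between the separate, relaxed molecules of the two sides at ωB97M-V/def2-TZVP//B3LYP-D3(BJ)/def2-SVP in the gas phase. The blind forecast of -30.0 kcal/mol for the reaction energy in electronic energy between the separate, relaxed molecules of the two sides at ωB97M-V/def2-TZVP//B3LYP-D3(BJ)/def2-SVP in the gas phase was 0.6 kcal/mol too low, which counts as a hit.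

The next question is from where the count starts. Nitrone and enamide meet before they react, and the same saddle point then shows a 27.6 kcal/mol barrier in electronic energy above the complex of the two partners at ωB97M-V/def2-TZVP//B3LYP-D3(BJ)/def2-SVP in the gas phase. At the level of the geometries, counted from the complex of the two partners the barrier in electronic energy at B3LYP-D3(BJ)/def2-SVP in the gas phase is 15.7 kcal/mol higher than counted from the separated molecules. The depth of the complex is no sharp number here: in a double-zeta basis close partners borrow each other's basis functions, and that lowers both the complex and the transition state by a few kcal/mol against the separated molecules.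

The level of theory is the remaining variable: with the saddle point and the minima on both sides kept as optimised at B3LYP-D3(BJ)/def2-SVP, the barrier in electronic energy above the separated molecules in the gas phase comes to 10.7 kcal/mol at B3LYP-D3(BJ)/def2-SVP, 15.9 kcal/mol at B3LYP-D3(BJ)/def2-TZVP, 9.6 kcal/mol at PBE0-D3(BJ)/def2-SVP and 16.4 kcal/mol at ωB97M-V/def2-TZVP. Against the geometry's own level, going from B3LYP-D3(BJ)/def2-SVP to B3LYP-D3(BJ)/def2-TZVP//B3LYP-D3(BJ)/def2-SVP, in electronic energy in the gas phase, raises the barrier, counted from the separated molecules, by 5.3 kcal/mol. With the other functional, going from B3LYP-D3(BJ)/def2-SVP to PBE0-D3(BJ)/def2-SVP//B3LYP-D3(BJ)/def2-SVP, in electronic energy in the gas phase, lowers the barrier, counted from the separated molecules, by 1.1 kcal/mol.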